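`Fc1cc(F)cc(C2([S@@H+:3][SiH2-:6])CC2)c1>>Fc1cc(F)cc(C2([S:3][SiH3:6])CC2)c1`

`CC(C)(C)C1([S@@H+:3][SiH2-:6])CC1>>CC(C)(C)C1([S:3][SiH3:6])CC1`

The two reactions drawn here belong to one class: read from left to right, each is a shift of a hydrogen from sulfur to silicon in the Lewis adduct of a silylene with a single thiol molecule, the second half of the insertion into the S-H bond, computed in the gas phase.

In both the 3,5-difluorophenyl member and the tert-butyl member, the reactant is built on a three-membered carbon ring, and one ring carbon bears S3. S3 holds three bonds, to that ring carbon, to H3 and to Si6, and it is drawn with a positive formal charge. Si6 is bonded to S3 and to two other hydrogens, and it is drawn with a negative formal charge, so each reactant is neutral overall. The reacting atoms are the same in both members: the S3-H3 bond breaks and the Si6-H3 bond forms, and both formal charges disappear. S3 and Si6 are bonded to each other on both sides of the arrow, and the three-membered ring stays intact. The one group that is changed stands on the ring carbon that bears S3. In the 3,5-difluorophenyl member it is a benzene ring with fluorine at both meta positions; in the tert-butyl member it is a quaternary carbon with three methyl groups. This group is attached to none of the reacting atoms, but to the neighbour of S3. Each product is a neutral sulfide: S3 has two bonds, to the ring carbon and to Si6, and Si6 carries three hydrogens, the former H3 among them.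

A gap is called only where it is larger than 1.0 kcal/mol; both media use one set of geometries, optimised in the gas phase; the zero of both barriers is the reactant at its lowest located minimum; the numbers compared are electronic energies at B3LYP-D3(BJ)/def2-SVP. The barriers in the gas phase are 15.2 kcal/mol for the 3,5-difluorophenyl member and 17.5 kcal/mol for the tert-butyl member: the two lie 2.3 kcal/mol apart, and the 3,5-difluorophenyl member has the lower barrier. The 3,5-difluorophenyl member's barrier stands at 17.3 kcal/mol and the tert-butyl member's at 19.4 kcal/mol in a conductor-like polarizable continuum model of toluene: the two lie 2.1 kcal/mol apart, and the 3,5-difluorophenyl member has the lower barrier. From the gas phase to the conductor-like model of toluene the 3,5-difluorophenyl member's barrier moves by +2.1 kcal/mol and the tert-butyl member's by +1.9 kcal/mol; with its sign, as the tert-butyl member's barrier less the 3,5-difluorophenyl member's, the gap reads +2.3 kcal/mol and then +2.1 kcal/mol: a move of 0.2 kcal/mol. Among 123 counted pairs that 117 reactions of the class form, barriers move by 2.1 kcal/mol in the median, gaps by 0.2 kcal/mol, each taken without its sign; in eight of ten pairs the gap moves by 0.4 kcal/mol at most; taken over the 50 pairs whose gap is called in the gas phase: the same order in the conductor-like model of toluene in 43, the other order in none, too close to call in 7; this pair is among those counted. If a further pair of this class is in question, what the gap is in the gas phase serves as the estimate in the conductor-like model of toluene, and eight of ten stay within 0.4 kcal/mol of that; against a gap's 0.2 kcal/mol, a barrier's own median move is 2.1 kcal/mol: twice as much or more; the 0.4 kcal/mol comes from the spread of the gaps' moves and says nothing of the error of the continuum model. This pair's own move of the gap, 0.2 kcal/mol, lies within the 0.4 kcal/mol that covers eight cases of ten; and the order stands: the lower barrier is the 3,5-difluorophenyl member's in the gas phase and in the conductor-like model of toluene.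

How often such an estimate holds was counted on some computed cases of the class; for further cases it may hold less often.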